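`C[CH2:9][OH:7].Fc1c(F)c(F)c([C:1](C(F)(F)F)=[O:8])c(F)c1F>>C[CH:9]=[O:7].Fc1c(F)c(F)c([C@@H:1](C(F)(F)F)[OH:8])c(F)c1F`

`C[CH2:9][OH:7].FC(F)(F)[C:1](C1OCCO1)=[O:8]>>C[CH:9]=[O:7].FC(F)(F)[C@H:1](C1OCCO1)[OH:8]`

The two reactions drawn here belong to one class: read from left to right, each is an uncatalysed transfer of two hydrogens from an alcohol to a carbonyl group.

Both reactions start from the same alcohol, ethanol, `C[CH2:9][OH:7]`: C9 carries a methyl group, the hydroxyl oxygen O7 and the hydrogen H9, and O7 carries H7. The other reactant in each is a ketone whose carbonyl carbon C1 is double-bonded to O8 and carries a trifluoromethyl group. Two bonds form and two break, between the same named atoms in both members. H9 passes from C9 to C1: H9-C9 breaks and H9-C1 forms. H7 passes from O7 to O8: O7-H7 breaks and H7-O8 forms. C9-O7 rises to a double bond, and C1-O8 drops to a single bond. Ethanol thereby becomes ethanal, `CC=O`, in both members.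

The one group that is changed is the remaining substituent on C1. In the pentafluorophenyl member it is a six-membered carbon ring bearing five fluorine atoms, joined to C1 through its sixth ring carbon. In the 1,3-dioxolan-2-yl member it is a five-membered ring of three carbon atoms and two oxygen atoms, joined to C1 through the ring carbon between the two oxygen atoms. In each member the group sits directly on C1, the atom that takes up H9, and no bond within the group forms or breaks. The second product is a secondary alcohol in which C1 carries the former H9, the hydroxyl group O8-H7, the trifluoromethyl group and the varied group: `O[C@@H](c1c(F)c(F)c(F)c(F)c1F)C(F)(F)F` for the pentafluorophenyl member and `O[C@@H](C1OCCO1)C(F)(F)F` for the 1,3-dioxolan-2-yl member.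

A barrier means, for both members, the height above the separated molecules; the numbers compared are electronic energies at B3LYP-D3(BJ)/def2-SVP; the geometries come from the gas phase for both media; gaps of 1.0 kcal/mol or less are left uncalled.

The barriers in the gas phase are 13.3 kcal/mol for the pentafluorophenyl member and 10.0 kcal/mol for the 1,3-dioxolan-2-yl member; the gap is 3.3 kcal/mol, and the lower barrier is the 1,3-dioxolan-2-yl member's.

The pentafluorophenyl member's barrier stands at 15.7 kcal/mol and the 1,3-dioxolan-2-yl member's at 12.3 kcal/mol in a conductor-like polarizable continuum model of acetonitrile, a gap of 3.4 kcal/mol with the 1,3-dioxolan-2-yl member as the lower.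

Going from the gas phase to the conductor-like model of acetonitrile, the barrier of the pentafluorophenyl member moves by +2.4 kcal/mol, that of the 1,3-dioxolan-2-yl member by +2.3 kcal/mol; the gap between the two, counted as the 1,3-dioxolan-2-yl member's barrier less the pentafluorophenyl member's, changes from -3.3 kcal/mol to -3.4 kcal/mol, by 0.1 kcal/mol.

Among 271 counted pairs that 267 reactions of the class form, a single barrier moves by a median of 2.4 kcal/mol, the gap of a pair by a median of 0.4 kcal/mol, signs left aside; eight of ten gaps stay within 0.9 kcal/mol; of the 163 pairs with a called gap in the gas phase the order is the same in the conductor-like model of acetonitrile for 133, the other way round for none and too close to call for 30; this pair is among those counted.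

When a further pair of the class is taken up, the gap in the gas phase stands for the gap in the conductor-like model of acetonitrile, give or take 0.9 kcal/mol in eight cases of ten; a single barrier is another matter: its median move, 2.4 kcal/mol, is at least twice the gap's, 0.4 kcal/mol; what is counted is what the change of medium does to a pair's gap, not the error of the continuum model.

Here the gap moves by 0.1 kcal/mol, which is within the allowance of 0.9 kcal/mol; the pair's order holds: the 1,3-dioxolan-2-yl member has the lower barrier in the gas phase and in the conductor-like model of acetonitrile.

How often such an estimate holds was counted on some computed cases of the class; for further cases it may hold less often.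

B3LYP-D3(BJ)/def2-SVP puts the gas-phase barriers too low: on the same geometries ωB97M-V/def2-TZVP gives 22.4 kcal/mol for the pentafluorophenyl member and 20.1 kcal/mol for the 1,3-dioxolan-2-yl member.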